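`C1COC(/[CH:9]=[S+:7]/[O-:2])O1.CC(C)(C)[C:8]#[CH:5]`

Five atoms make up the ring in which the bonds change: C9, S7, O2, C5 and C8. The sulfine `C1COC(/[CH:9]=[S+:7]/[O-:2])O1` supplies three of them. In it, C9 is doubly bonded to S7, S7 carries a formal positive charge, and O2, singly bonded to S7, carries a formal negative charge. C9 bears one hydrogen and a dioxolane ring, attached through the ring carbon that holds both ring oxygens; as drawn, this group stands trans to O2 across the double bond. The terminal alkyne `CC(C)(C)[C:8]#[CH:5]`, tert-butylacetylene, supplies the other two atoms: C8 carries the tert-butyl group, C5 carries a hydrogen, and a triple bond joins them.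

The reaction as a whole reads `C1COC(/[CH:9]=[S+:7]/[O-:2])O1.CC(C)(C)[C:8]#[CH:5]>>CC(C)(C)[C:8]1=[CH:5][O:2][S:7][C@@H:9]1C1OCCO1`. Two bonds form in the same step. The new bond C9-C8 joins the carbon of the sulfine to the substituted carbon of the alkyne, and the new bond O2-C5 joins the oxygen of the sulfine to the terminal carbon of the alkyne. C9-S7 drops to a single bond, and C8-C5 goes from a triple to a double bond. S7 and O2 remain neighbours, and the formal charges on them are gone in the drawn product.

The product `CC(C)(C)[C:8]1=[CH:5][O:2][S:7][C@@H:9]1C1OCCO1` contains a five-membered ring that runs C8, C5, O2, S7, C9 and back to C8. The tert-butyl group stays on C8, which is now an alkene carbon. C5 keeps its hydrogen and is the other alkene carbon. C9 is now a saturated stereocentre, bonded to S7 and C8, and it keeps its hydrogen and the intact dioxolane ring. The tert-butyl and dioxolane groups therefore sit on neighbouring atoms of the new ring.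

49 reactions that we have computed ourselves make up a card of this reaction's class: each, as drawn, a 1,3-dipolar cycloaddition of a sulfine (a thiocarbonyl oxide) to an alkyne, each with a path that joins its two ends; all of them are computed here along the path that bonds the substituted carbon of the alkyne to the carbon end of the dipole, and vary in the group trans to the oxygen on the thiocarbonyl S-oxide's hydrogen-bearing carbon and in the group on the triple bond; this reaction, of which the same holds, is not among them. The level is ωB97M-V/def2-TZVP//B3LYP-D3(BJ)/def2-SVP in the gas phase, the energies are electronic, and a barrier counts from the separated molecules. The card's median barrier, 16.8 kcal/mol, serves as the estimate for this reaction; eight of ten of the card's barriers lie between 14.8 kcal/mol and 23.4 kcal/mol. With each member left out in turn, the median of the others misses its barrier by 2.6 kcal/mol on the mean and comes within two kcal/mol for 53% of them. For this reaction the calculation gives a barrier of 25.1 kcal/mol. That lies over the upper end of the span of the card's middle eight tenths. At 8.3 kcal/mol too low, the estimate's miss is larger than the card's mean error of 2.6 kcal/mol. At the saddle point, C9-C8 measures 2.29 Å to 2.43 Å in eight of ten of the card's reactions; the estimate, their median, is 2.35 Å, the calculated length 2.33 Å, 0.02 Å apart; O2-C5 measures 1.92 Å to 2.09 Å in eight of ten of the card's reactions; the estimate, their median, is 2.02 Å, the calculated length 2.07 Å, 0.05 Å apart. Of the two forming bonds, estimate and calculation have the same one as the longer: C9-C8. As judged by how far its bonds have changed, the saddle point is early.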